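`C[C:9](C)([S@@+:2](c1ccc(Cl)cc1)[CH2-:4])[CH3:6]`

The question: which bonds change in this step of a sulfonium ylide, and what margin belongs to its barrier? S2 carries a positive formal charge and three carbon groups: a para-chlorophenyl ring, the methylene carbon C4 with a negative formal charge, and C9, the central carbon of a tert-butyl group. The reaction as drawn is `C[C:9](C)([S@@+:2](c1ccc(Cl)cc1)[CH2-:4])[CH3:6]>>Clc1ccc([S:2][CH3:4])cc1.C[C:9](C)=[CH2:6]`. As drawn, from left to right, this step is an alpha',beta elimination of a free sulfonium ylide over five centres, the ylide carbon taking the beta hydrogen, giving an alkene and a sulfide. C9 bears two unlabelled methyl groups and the third methyl carbon, C6, and H6 is one of the three hydrogens on C6. The chain of bonds from C4 to C6 runs over S2 and C9. The H6-C6 bond breaks, the H6-C4 bond forms and the C9-S2 bond breaks. C6-C9 rises to a double bond in the alkene `[CH2:6]=[C:9](C)C`, with C6 as its methylene end. The sulfide `[CH3:4][S:2]c1ccc(Cl)cc1` has the former H6 on C4, now a methyl carbon, and S2 and C4 bear no formal charge. Both barriers start from the reactant at its lowest located minimum; B3LYP-D3(BJ)/def2-SVP, gas phase, is the level of geometries, harmonic frequencies and energies alike; in this class one molecule passes through the saddle point. No vibration is ever at rest; what all of them keep at absolute zero is the zero-point energy, and its change enters the barrier. For this step the calculation gives 9.4 kcal/mol in electronic energy and 7.5 kcal/mol with zero-point energy: its correction is -1.9 kcal/mol. 62 of this class's steps give a median correction of -2.2 kcal/mol; their middle four fifths span -2.4 kcal/mol to -1.9 kcal/mol; the step told here lies at the upper end of that range. Once 2.2 kcal/mol was taken off, the electronic barrier came within the margin, 0.3 kcal/mol, of the barrier with zero-point energy in at least four of five counted steps; estimate a further step likewise. Applied here the rule yields 7.2 kcal/mol, the calculation 7.5 kcal/mol; that leaves 0.3 kcal/mol, which is inside the margin. This step's electronic barrier is better taken from ωB97M-V/def2-TZVP, which on the same geometries gives 19.1 kcal/mol.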